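`CC[S:8][O:5][CH2:6][C:2]#[C:1]c1ccco1`

On the left of the step, S8 carries an ethyl group and O5, O5 sits on the methylene carbon C6, C6 is joined to the alkyne carbon C2, and the other alkyne carbon, C1, bears a furan ring: `CC[S:8][O:5][CH2:6][C:2]#[C:1]c1ccco1>>CC[S@@:8](=[O:5])[C:1](c1ccco1)=[C:2]=[CH2:6]`. As drawn, from left to right, this step is a [2,3]-sigmatropic rearrangement of a propargylic sulfenate to an allenyl sulfoxide. Reading the two sides, C1-S8 forms and C6-O5 breaks. C2-C6 rises to a double bond, O5-S8 rises to a double bond, and C1-C2 goes from triple to double as drawn. At the transition state the reacting atoms form a ring of five atoms.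

One would expect the height of the barrier to come from an ordered cyclic transition state in which sulfur would attack a linear alkyne carbon that would have to bend. The forecaster reasoned that the furan ring on C1 would conjugate with the developing double bond and lower the barrier a little. The forecaster expected the step to run downhill, since the sulfoxide should be much more stable than the sulfenate. It reasoned that the sulfur-oxygen single bond was weak and that the sulfoxide linkage was much stronger. It thought the allene would cost a little, and that the new carbon-sulfur bond and the sulfoxide oxygen would more than compensate.

What follows is electronic energy at ωB97M-V/def2-TZVP on geometries from B3LYP-D3(BJ)/def2-SVP in the gas phase, with each barrier counted from the minimum at the reactant end of the path, wherever nothing else is named. The calculation finds a barrier of 21.3 kcal/mol in electronic energy above the minimum at the reactant end of the path at ωB97M-V/def2-TZVP//B3LYP-D3(BJ)/def2-SVP in the gas phase. For the height of the saddle point, the blind forecast of 21.0 kcal/mol for the barrier in electronic energy above the minimum at the reactant end of the path at ωB97M-V/def2-TZVP//B3LYP-D3(BJ)/def2-SVP in the gas phase lies 0.3 kcal/mol under the calculated value and counts as a hit.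

That figure is one of several for the same saddle point, and the choice of level is the variation to examine here. Keeping the structures of the saddle point and of the minima on both sides as B3LYP-D3(BJ)/def2-SVP gave them, the barrier in electronic energy above the minimum at the reactant end of the path in the gas phase is 21.6 kcal/mol at B3LYP-D3(BJ)/def2-SVP, 16.6 kcal/mol at B3LYP-D3(BJ)/def2-TZVP, 24.9 kcal/mol at ωB97X-D/6-311+G(d,p), 22.1 kcal/mol at ωB97X-D/def2-TZVP and 21.3 kcal/mol at ωB97M-V/def2-TZVP. Each of these can be set against the level that supplied the geometries. First, from B3LYP-D3(BJ)/def2-SVP to B3LYP-D3(BJ)/def2-TZVP//B3LYP-D3(BJ)/def2-SVP the barrier, counted from the minimum at the reactant end of the path, falls by 5.0 kcal/mol; both barriers are in electronic energy in the gas phase. The second comparison stays with the same starting level: from B3LYP-D3(BJ)/def2-SVP to ωB97X-D/def2-TZVP//B3LYP-D3(BJ)/def2-SVP the barrier, counted from the minimum at the reactant end of the path, moves by 0.5 kcal/mol: the two values count as about the same; both barriers are in electronic energy in the gas phase. A third comparison completes the set: from B3LYP-D3(BJ)/def2-SVP to ωB97X-D/6-311+G(d,p)//B3LYP-D3(BJ)/def2-SVP the barrier, counted from the minimum at the reactant end of the path, rises by 3.3 kcal/mol; both barriers are in electronic energy in the gas phase.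

Where the step leads is the allenyl sulfoxide `C=C=C(c1ccco1)[S@](=O)CC`. The step has a reaction energy of 7.8 kcal/mol in electronic energy between the minima at the two ends of the path at B3LYP-D3(BJ)/def2-SVP in the gas phase. It also has a reaction energy of -1.5 kcal/mol in electronic energy between the minima at the two ends of the path at ωB97M-V/def2-TZVP//B3LYP-D3(BJ)/def2-SVP in the gas phase. The blind forecast of -20.0 kcal/mol for the reaction energy in electronic energy between the minima at the two ends of the path at ωB97M-V/def2-TZVP//B3LYP-D3(BJ)/def2-SVP in the gas phase lies 18.5 kcal/mol under the calculated value.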